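`C[C:3](C)=[CH:8][N+](=O)[O-].Fc1c(F)c(F)c([C:9](=[O:7])[O:5][OH:2])c(F)c1F>>C[C:3]1(C)[C@@H:8]([N+](=O)[O-])[O:2]1.Fc1c(F)c(F)c([C:9]([OH:7])=[O:5])c(F)c1F`

`C[C:3](C)=[CH:8][N+](=O)[O-].CC(C)[C:9](=[O:7])[O:5][OH:2]>>C[C:3]1(C)[C@@H:8]([N+](=O)[O-])[O:2]1.CC(C)[C:9]([OH:7])=[O:5]`

The two reactions drawn here belong to one class: read from left to right, each is an epoxidation of an alkene by a peracid (the Prilezhaev reaction).

In both reactions the alkene is the same molecule, `C[C:3](C)=[CH:8][N+](=O)[O-]`: a double bond joins C3, which carries two methyl groups, to C8, which carries one hydrogen and a nitro group. The oxidant in the pentafluorophenyl member is `[O:7]=[C:9]([O:5][OH:2])c1c(F)c(F)c(F)c(F)c1F`, and the oxidant in the isopropyl member is `CC(C)[C:9](=[O:7])[O:5][OH:2]`. Both peracids share one chain: C9 is double-bonded to O7 and single-bonded to O5, O5 is bonded to O2, and O2 carries H2.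

The bond changes are the same in both members. O2 forms new bonds to C3 and to C8, and H2 moves from O2 to O7, so that O2-H2 breaks and H2-O7 forms. O2-O5 breaks. C3-C8 drops to a single bond, O5-C9 rises to a double bond, and C9-O7 drops to a single bond.

The one group that differs is the group on C9: five fluorine atoms on a benzene ring in the pentafluorophenyl member, a branched three-carbon chain in the isopropyl member. It sits directly on C9, next to O5 and O7, and further off from O2, C3 and C8. Its own bond to C9 stays intact.

One product is common to both members, the epoxide `CC1(C)O[C@@H]1[N+](=O)[O-]`, a three-membered ring with two methyl groups on one carbon and a nitro group on the other. The second product is the carboxylic acid: `O=C(O)c1c(F)c(F)c(F)c(F)c1F` in the pentafluorophenyl member, `CC(C)C(=O)O` in the isopropyl member.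

Two barriers that lie 1.0 kcal/mol or less apart count as too close to call; the geometries come from B3LYP-D3(BJ)/def2-SVP for both levels; all barriers here are electronic energies in the gas phase; the two barriers have one kind of zero: the separated molecules.

The pentafluorophenyl member comes to a barrier of 13.1 kcal/mol at B3LYP-D3(BJ)/def2-SVP, the isopropyl member to one of 15.4 kcal/mol, a gap of 2.3 kcal/mol with the pentafluorophenyl member as the lower.

At B3LYP-D3(BJ)/def2-TZVP the barrier is 15.5 kcal/mol for the pentafluorophenyl member and 18.1 kcal/mol for the isopropyl member; the gap is 2.6 kcal/mol, and the lower barrier is the pentafluorophenyl member's.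

From B3LYP-D3(BJ)/def2-SVP to B3LYP-D3(BJ)/def2-TZVP the pentafluorophenyl member's barrier moves by +2.4 kcal/mol and the isopropyl member's by +2.7 kcal/mol; the gap, the isopropyl member's barrier less the pentafluorophenyl member's, goes from +2.3 kcal/mol to +2.6 kcal/mol: a move of 0.3 kcal/mol.

With 551 pairs of 404 reactions of this class counted, a single barrier moves by a median of 1.8 kcal/mol, the gap of a pair by a median of 0.5 kcal/mol, signs left aside; eight of ten gaps keep within 1.0 kcal/mol; counted over the 390 pairs whose gap is called at B3LYP-D3(BJ)/def2-SVP: the same order at B3LYP-D3(BJ)/def2-TZVP in 355, the other order in none, too close to call in 35; the count holds this pair too.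

For a further pair of this class, the estimate of the gap at B3LYP-D3(BJ)/def2-TZVP is the gap at B3LYP-D3(BJ)/def2-SVP, to within 1.0 kcal/mol in eight cases of ten; a single barrier is another matter: its median move, 1.8 kcal/mol, is at least twice the gap's, 0.5 kcal/mol; the 1.0 kcal/mol comes from the spread of the gaps' moves and holds nothing of the error of either level.

Here the gap moves by 0.3 kcal/mol and so lies within the 1.0 kcal/mol that eight of ten keep; and the order stands: the lower barrier is the pentafluorophenyl member's at B3LYP-D3(BJ)/def2-SVP and at B3LYP-D3(BJ)/def2-TZVP.

How often such an estimate holds was counted on some computed cases of the class; for further cases it may hold less often.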